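Which bonds must be made and broken in `C/[C:2]([CH3:6])=[C:3](\Cl)[CH:1]=[O:5]>>C[C:2](=[CH2:6])/[C:3](Cl)=[CH:1]\[OH:5]`, and how large is the barrier of this step? The step drawn here, read from left to right, is a [1,5] sigmatropic shift of hydrogen from a methyl group, cis to the carbonyl group, to the oxygen of an enone or enal, giving a dienol. H6-O5 forms and H6-C6 breaks: H6 passes from C6 to O5. The reactant is an aldehyde whose carbon C1 carries one hydrogen and is joined to O5 by a double bond and to C3 by a single bond. C3 carries chlorine and is doubly bonded to C2, and C2 carries two methyl groups, one of them C6. In the product, O5 is the hydroxyl oxygen on C1. C6-C2 rises to a double bond, C3-C1 rises to a double bond, C2-C3 drops to a single bond and C1-O5 drops to a single bond. C6 is the methylene end of the product. As its zero a barrier has the reactant at its lowest located minimum; no structure was relaxed in a solvent model: each such model acts on the gas-phase geometries as they are; every barrier here is an electronic energy at B3LYP-D3(BJ)/def2-SVP. For this step the calculation gives a barrier of 28.7 kcal/mol in the gas phase and of 29.4 kcal/mol in a conductor-like polarizable continuum model of acetonitrile, and the shift is +0.7 kcal/mol. Taking the 169 counted steps of the class together, this change of medium moves the barrier by +1.1 kcal/mol in the median; +0.7 kcal/mol to +1.5 kcal/mol covers eight of ten steps; this step is one of the counted; it lies at the lower edge of that span. As for a further step of this class, the class's rule gives that step's barrier in the conductor-like model of acetonitrile as the one in the gas phase plus 1.1 kcal/mol; the margin on that is 0.4 kcal/mol, the farthest that the span runs from its median; the margin takes up the spread of the shift: how near a continuum model comes to a real solvent is another matter. Taking this step as the case, 28.7 kcal/mol plus 1.1 kcal/mol is 29.8 kcal/mol, while the conductor-like model of acetonitrile gives 29.4 kcal/mol; the gap, 0.4 kcal/mol, lies inside the margin; had nothing been added, 0.7 kcal/mol would lie between the two.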